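`COC[NH+:4](COC)[BH3-:8].O=[C:5]=[O:6]`

Notes on this one step: H4-O6 and H8-C5 have to form, H4-N4 and B8-H8 have to break, all in `COC[NH+:4](COC)[BH3-:8].O=[C:5]=[O:6]>>COC[N:4](COC)[BH2:8].O=[CH:5][OH:6]`. As drawn, from left to right, this step is a transfer of two hydrogens from an amine borane to carbon dioxide.

Reading the left side: N4 carries H4, two methoxymethyl groups and B8, with a formal plus charge, and B8 carries H8 and two further hydrogens, with a formal minus charge. The carbon dioxide brings C5 and O6. As drawn, H8 ends up on C5 and H4 ends up on O6, and C5-O6 drops to a single bond. On the right, N4 and B8 are still joined in `BN(COC)COC`, and the two transferred hydrogens sit in `O=CO`.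

So the open questions are plain. How high is the saddle point for this exchange of four bonds? Where do the two sides stand relative to each other? And how far do those two numbers differ from level to level?

The saddle point and the minima on both sides were optimised at B3LYP-D3(BJ)/def2-SVP, and every other level in these notes is a single point on those geometries. The level is B3LYP-D3(BJ)/def2-SVP in the gas phase, the energies are given in electronic energy and a barrier is counted from the separated molecules, unless something else is named.

Starting from the geometry's own level, the calculation has a 15.1 kcal/mol barrier at B3LYP-D3(BJ)/def2-SVP in the gas phase, in electronic energy, above the separated molecules. The two sides of the step come out with a -3.2 kcal/mol reaction energy at B3LYP-D3(BJ)/def2-SVP in the gas phase, in electronic energy, between the separate, relaxed molecules of the two sides.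

Next comes B3LYP/def2-SVP, which keeps the basis set of the geometry's level. How high is the saddle point here? This level gives a 20.2 kcal/mol barrier at B3LYP/def2-SVP//B3LYP-D3(BJ)/def2-SVP in the gas phase, in electronic energy, above the separated molecules. For the two sides, the entry is a -4.1 kcal/mol reaction energy at B3LYP/def2-SVP//B3LYP-D3(BJ)/def2-SVP in the gas phase, in electronic energy, between the separate, relaxed molecules of the two sides. Now the shift: in electronic energy in the gas phase, the change from B3LYP-D3(BJ)/def2-SVP to B3LYP/def2-SVP//B3LYP-D3(BJ)/def2-SVP raises the barrier, counted from the separated molecules, by 5.1 kcal/mol.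

Then a different basis set, with B3LYP-D3(BJ)/6-31G(d). Same two questions, barrier and then the balance of the two sides. The saddle point stands at a 17.5 kcal/mol barrier at B3LYP-D3(BJ)/6-31G(d)//B3LYP-D3(BJ)/def2-SVP in the gas phase, in electronic energy, above the separated molecules. The balance is a -3.0 kcal/mol reaction energy at B3LYP-D3(BJ)/6-31G(d)//B3LYP-D3(BJ)/def2-SVP in the gas phase, in electronic energy, between the separate, relaxed molecules of the two sides. For this pair of levels, in electronic energy in the gas phase, the change from B3LYP-D3(BJ)/def2-SVP to B3LYP-D3(BJ)/6-31G(d)//B3LYP-D3(BJ)/def2-SVP raises the barrier, counted from the separated molecules, by 2.4 kcal/mol.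

Two levels remain, and they share one basis set and differ in functional. Taking ωB97M-V/def2-TZVP to begin with, the step has a 22.9 kcal/mol barrier at ωB97M-V/def2-TZVP//B3LYP-D3(BJ)/def2-SVP in the gas phase, in electronic energy, above the separated molecules. Its two sides stand at a -3.0 kcal/mol reaction energy at ωB97M-V/def2-TZVP//B3LYP-D3(BJ)/def2-SVP in the gas phase, in electronic energy, between the separate, relaxed molecules of the two sides. Written as a shift, in electronic energy in the gas phase, the change from B3LYP-D3(BJ)/def2-SVP to ωB97M-V/def2-TZVP//B3LYP-D3(BJ)/def2-SVP raises the barrier, counted from the separated molecules, by 7.8 kcal/mol.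

That leaves ωB97X-D/def2-TZVP, and the same three entries to note down for it. The saddle point here comes with a 22.6 kcal/mol barrier at ωB97X-D/def2-TZVP//B3LYP-D3(BJ)/def2-SVP in the gas phase, in electronic energy, above the separated molecules. The two sides carry a -2.2 kcal/mol reaction energy at ωB97X-D/def2-TZVP//B3LYP-D3(BJ)/def2-SVP in the gas phase, in electronic energy, between the separate, relaxed molecules of the two sides. As the closing entry, in electronic energy in the gas phase, the change from B3LYP-D3(BJ)/def2-SVP to ωB97X-D/def2-TZVP//B3LYP-D3(BJ)/def2-SVP raises the barrier, counted from the separated molecules, by 7.5 kcal/mol.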